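`C[C:6]1=[CH:9][S:7][C@H:8]1C1OCCO1>>C/[C:6]([CH:9]=[S:7])=[CH:8]\C1OCCO1`

`C[C:6]1=[CH:9][S:7][C@H:8]1c1cccnc1>>C/[C:6]([CH:9]=[S:7])=[CH:8]\c1cccnc1`

Read from left to right, both reactions drawn here are of one class: each is a four-electron ring opening of a 2H-thiete.

The 1,3-dioxolan-2-yl member and the 3-pyridyl member share one reacting core. Each reactant is a thiete, a four-membered ring of one sulfur atom and three carbon atoms, with one carbon-carbon double bond in the ring and a methyl group on one of the alkene carbons. In the labels of the drawing, C6 bears the methyl group and is double-bonded to C9, C9 carries a hydrogen and is bonded to S7, S7 is bonded to C8, and C8 is bonded back to C6. In both reactions S7-C8 breaks, and no new bond forms between atoms that are unbonded in the reactant. S7-C9 rises to a double bond, C6-C8 rises to a double bond, and C9-C6 drops to a single bond. The one group that is changed sits directly on C8, an atom that loses a bond in the step. The 1,3-dioxolan-2-yl group is a saturated five-membered ring with two oxygen atoms, bound through the carbon between them. The 3-pyridyl group is a six-membered ring with one nitrogen atom, bound through a ring carbon. Each product is an open-chain thioaldehyde, its S7-C9 end joined to the alkene C6-C8, which bears the methyl group on C6 and the changed group on C8.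

A barrier means, for both members, the height above the reactant at its lowest located minimum; gaps of 1.0 kcal/mol or less are left uncalled; every barrier below is an electronic energy at B3LYP-D3(BJ)/def2-SVP; each structure is the one optimised in the gas phase, with the solvent model added by a single-point calculation. The barriers in the gas phase are 24.5 kcal/mol for the 1,3-dioxolan-2-yl member and 19.2 kcal/mol for the 3-pyridyl member: the 3-pyridyl member has the lower barrier, by 5.3 kcal/mol. The 1,3-dioxolan-2-yl member comes to a barrier of 24.4 kcal/mol in a conductor-like polarizable continuum model of acetonitrile, the 3-pyridyl member to one of 17.6 kcal/mol: the two lie 6.8 kcal/mol apart, and the 3-pyridyl member has the lower barrier. Between the gas phase and the conductor-like model of acetonitrile the two barriers move by -0.1 kcal/mol (the 1,3-dioxolan-2-yl member) and -1.6 kcal/mol (the 3-pyridyl member): the gap (the 3-pyridyl member's barrier less the 1,3-dioxolan-2-yl member's) goes from -5.3 kcal/mol to -6.8 kcal/mol and so moves by 1.5 kcal/mol. Across 114 counted pairs of 91 reactions in this class, the same change of medium moves a barrier by 1.2 kcal/mol in the median and a pair's gap by 0.4 kcal/mol, sizes without sign; eight of ten gaps move by 0.9 kcal/mol or less; the order that is called in the gas phase, in 72 pairs, stands in the conductor-like model of acetonitrile in 67, is turned round in none and is too close to call in 5; this pair is one of those counted. With a further pair of the class in view, the gap in the gas phase carries over to the conductor-like model of acetonitrile as it is, within 0.9 kcal/mol in eight cases of ten; the barriers themselves move at least twice as far: 1.2 kcal/mol in the median against 0.4 kcal/mol; the 0.9 kcal/mol comes from the spread of the gaps' moves and says nothing of the error of the continuum model. This pair's own move of the gap, 1.5 kcal/mol, lies beyond the 0.9 kcal/mol that covers eight cases of ten; and the order stands: the lower barrier is the 3-pyridyl member's in the gas phase and in the conductor-like model of acetonitrile.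

How often such an estimate holds was counted on some computed cases of the class; for further cases it may hold less often.

Outside that comparison, on the same geometries, the more reliable ωB97M-V/def2-TZVP gives gas-phase barriers of 31.0 kcal/mol for the 1,3-dioxolan-2-yl member and 26.5 kcal/mol for the 3-pyridyl member.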